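We have this on the board: `C[S@@:6](=O)[O:8][CH2:7][C:4]#[C:2]CC#N>>C[S@@:6](=O)(=[O:8])[C:2](CC#N)=[C:4]=[CH2:7]`. On the left, S6 carries a methyl group and a doubly bonded oxygen, and it is tied through O8 to the methylene carbon C7. C7 stands next to the alkyne carbons C4 and C2, and C2 bears a second methylene group, which holds the cyano group. On the right, S6 is bonded to C2 and holds O8 as a second doubly bonded oxygen, while C2, C4 and C7 make up a chain of two adjacent double bonds. The step drawn here, read from left to right, is a [2,3] rearrangement of a propargyl sulfinate to an allenyl sulfone.

Reading the drawing bond by bond, C2-S6 forms and C7-O8 breaks. C4-C7 rises to a double bond, O8-S6 rises to a double bond, and C2-C4 goes from triple to double. In the transition state, the reacting atoms form a ring of five atoms.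

How high is that saddle point? And how much does its height depend on the kind of energy we quote and on the method behind it?

Before any number, we fix our terms: what follows is electronic energy at ωB97M-V/def2-TZVP on geometries from B3LYP-D3(BJ)/def2-SVP in the gas phase, with each barrier counted from the reactant at its lowest located minimum, wherever nothing else is named. On that footing, the saddle point stands at a 24.4 kcal/mol barrier in electronic energy above the reactant at its lowest located minimum at ωB97M-V/def2-TZVP//B3LYP-D3(BJ)/def2-SVP in the gas phase.

Now we walk through the kinds of energy for this same saddle point. With zero-point energy included, we write a 24.0 kcal/mol barrier in electronic energy with zero-point energy above the reactant at its lowest located minimum at ωB97M-V/def2-TZVP//B3LYP-D3(BJ)/def2-SVP in the gas phase. Moving on to enthalpy, we have a 23.2 kcal/mol barrier in enthalpy above the reactant at its lowest located minimum at ωB97M-V/def2-TZVP//B3LYP-D3(BJ)/def2-SVP in the gas phase. The harmonic treatment of free energy brings us to a 26.7 kcal/mol barrier in free energy (harmonic, 1 atm) above the reactant at its lowest located minimum at ωB97M-V/def2-TZVP//B3LYP-D3(BJ)/def2-SVP in the gas phase. Treating the low modes after Grimme, we arrive at a 25.5 kcal/mol barrier in free energy (low modes after Grimme, 1 atm) above the reactant at its lowest located minimum at ωB97M-V/def2-TZVP//B3LYP-D3(BJ)/def2-SVP in the gas phase.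

One choice remains on this side of the board. A standard state is the reference concentration or pressure at which every species is taken to stand when its free energy is quoted, and for a dissolved species it is a fixed concentration. Changing that reference in the harmonic treatment, we write a 26.7 kcal/mol barrier in free energy (harmonic, 1 M) above the reactant at its lowest located minimum at ωB97M-V/def2-TZVP//B3LYP-D3(BJ)/def2-SVP in the gas phase. With the Grimme treatment of low modes, the entry is a 25.5 kcal/mol barrier in free energy (low modes after Grimme, 1 M) above the reactant at its lowest located minimum at ωB97M-V/def2-TZVP//B3LYP-D3(BJ)/def2-SVP in the gas phase.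

Now we keep the geometries and change the method. The barrier in electronic energy above the reactant at its lowest located minimum in the gas phase, always with the saddle point and the minima on both sides as optimised at B3LYP-D3(BJ)/def2-SVP, comes to 30.0 kcal/mol at B3LYP-D3(BJ)/def2-SVP, 23.9 kcal/mol at B3LYP-D3(BJ)/def2-TZVP, 31.6 kcal/mol at M06-2X/6-311+G(d,p), 24.8 kcal/mol at ωB97X-D/def2-TZVP and 24.4 kcal/mol at ωB97M-V/def2-TZVP. We can set each of these against the level of the geometries. From B3LYP-D3(BJ)/def2-SVP to B3LYP-D3(BJ)/def2-TZVP//B3LYP-D3(BJ)/def2-SVP the barrier, counted from the reactant at its lowest located minimum, falls by 6.1 kcal/mol; both barriers are in electronic energy in the gas phase. Next, from B3LYP-D3(BJ)/def2-SVP to M06-2X/6-311+G(d,p)//B3LYP-D3(BJ)/def2-SVP the barrier, counted from the reactant at its lowest located minimum, rises by 1.6 kcal/mol; both barriers are in electronic energy in the gas phase. And from B3LYP-D3(BJ)/def2-SVP to ωB97X-D/def2-TZVP//B3LYP-D3(BJ)/def2-SVP the barrier, counted from the reactant at its lowest located minimum, falls by 5.2 kcal/mol; both barriers are in electronic energy in the gas phase.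

Where does the step lead? The path ends with a reaction energy of -14.8 kcal/mol in electronic energy between the minima at the two ends of the path at ωB97M-V/def2-TZVP//B3LYP-D3(BJ)/def2-SVP in the gas phase. The geometry level gives a reaction energy of -2.8 kcal/mol in electronic energy between the minima at the two ends of the path at B3LYP-D3(BJ)/def2-SVP in the gas phase.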